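What does it cost this molecule to make its one new carbon-carbon bond? Let us put the step on the board: `c1([C@@H]2[C@H](CCCC2)C(=O)O)c[nH]c(=O)[c:7]c1OC[CH:8]=[CH2:9]>>c1[nH]c([c:7]2[C@H:8]([CH2:9])COc2c1[C@H]1CCCC[C@@H]1C(=O)O)=O`. In kind, the step is a five-membered ring closure by an aryl radical onto an allyl group.

We begin by reading the drawing. C7 sits in the six-membered ring that holds the nitrogen, between the carbonyl carbon and the ring carbon bearing the ether oxygen. That oxygen is joined to a methylene group, the methylene group is joined to C8, and C8 is doubly bonded to the terminal carbon C9. The ring carbon next to the one bearing the oxygen carries a cyclohexane ring with a carboxylic acid group on it.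

C8-C7 forms, and C9-C8 becomes a single bond. In the product, C9 is a methylene carbon carrying the unpaired electron.

How close do C7 and C8 stand at the saddle point? The optimised structures show C8-C7 at 2.34 Å at the transition state, against C8-C7 measuring 1.51 Å in the path's last minimum. And how long is C9-C8 in each of the three pictures? We line up C9-C8 measuring 1.32 Å at the start of the path, C9-C8 measuring 1.34 Å at the transition state and C9-C8 measuring 1.49 Å at the path's end.

Now for the cost we asked about, and a word on the energies: the measure is gas-phase electronic energy, from the minimum at the start of the path. The neural network potential OrbMol v2 supplied both energies and geometries. How high is the climb to this transition state? The calculation finds a barrier of 3.3 kcal/mol. And where does the step finish? For this closure we find a reaction energy of -37.4 kcal/mol, between the path's two minima. A single initial conformer stands behind the barrier. The potential imitates ωB97M-V in def2-TZVPD.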